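Start where the forecaster started, with the drawing alone. Here it is, so read it with me: `C[C:8]#[C:4][C@@H:1](Cc1ccccc1)[O:7][CH:2]=[CH2:6]>>C[C:8]([CH2:6][CH:2]=[O:7])=[C:4]=[CH:1]Cc1ccccc1`. The forecaster thought at once of one concerted reorganisation running around C8, C4, C1, O7, C2 and C6.

What do you see on the left? C1 carries the benzyl group, O7 and the alkyne carbon C4. O7 also holds the vinyl group, made of C2 and its end carbon C6. C8, the other alkyne carbon, bears a methyl group. And on the right? C6-C8 forms and O7-C1 breaks. C2-O7 rises to a double bond, and C6-C2 drops to a single bond, which leaves you an aldehyde. C1-C4 rises to a double bond, and an allene now runs from C8 through C4 to C1.

How high should the climb be? The forecaster argued that the forming aldehyde would supply a strong driving force. It reasoned that the secondary propargylic carbon C1 would lower the barrier a little against an unsubstituted case. And the changing bonds? The forecaster reasoned that bond formation at the alkyne carbon C8 would lag at the transition state. O7-C1 was thought to be clearly stretched there. Where on the path should the saddle point sit? The forecaster pictured both bonds roughly midway between their reactant and product values, and it concluded that the transition state would be central.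

The step drawn here, read from left to right, is a propargyl Claisen-type [3,3]-sigmatropic rearrangement to an allene.

In the computed transition state, the group on the carbon losing its bond to oxygen is pseudo-equatorial: seen along the breaking bond, it lies farther than that carbon's hydrogen from the carbon beyond the oxygen; the pseudo-axial arrangement was not computed, so this barrier is that of the pseudo-equatorial arrangement alone and is not shown to be the reaction's lowest.

Now you leave the forecast and turn to the calculation. How high is the climb? The level is ωB97M-V/def2-TZVP//B3LYP-D3(BJ)/def2-SVP in the gas phase and the energies are given in free energy (harmonic, 1 M), unless something else is named; a barrier is counted from the minimum at the reactant end of the path. For this step the calculation arrives at a barrier in free energy (harmonic, 1 M) above the minimum at the reactant end of the path at ωB97M-V/def2-TZVP//B3LYP-D3(BJ)/def2-SVP in the gas phase that comes to 30.8 kcal/mol. The blind forecast of 29.0 kcal/mol for the barrier in free energy (harmonic, 1 M) above the minimum at the reactant end of the path at ωB97M-V/def2-TZVP//B3LYP-D3(BJ)/def2-SVP in the gas phase came out 1.8 kcal/mol too low, which counts as a hit. Beyond the saddle point comes a -19.1 kcal/mol reaction energy in free energy (harmonic, 1 M) between the minima at the two ends of the path at ωB97M-V/def2-TZVP//B3LYP-D3(BJ)/def2-SVP in the gas phase. The path has a single stage, and the saddle point has a single imaginary frequency of 457i cm-1.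

Look next at the bond that breaks. The path begins with an O7-C1 distance of 1.43 Å at the reactant end of the path, and the optimised structure at the saddle point has an O7-C1 distance of 1.88 Å at the transition state. The forecast of 1.95 Å for O7-C1 came out 0.07 Å too long, which counts as a hit.

What of the new bond? The path ends with a C6-C8 distance of 1.52 Å at the product end of the path, and the saddle point holds a C6-C8 distance of 2.30 Å at the transition state. For this distance, the forecast of 2.25 Å for C6-C8 came out 0.05 Å too short, which counts as a hit.

Bond orders come next. The charges are IAO charges and the bond orders are of Wiberg's kind, in the IAO basis, at B3LYP-D3(BJ)/def2-SVP. How far have the two reacting bonds come? The saddle point shows a C6-C8 bond order of 0.28 at the transition state and an O7-C1 bond order of 0.45. C6-C8 has made 28% of its change in bond order, and O7-C1 has made 51% of its change in bond order. The two forming and breaking bonds have made 40% of their change in bond order on average, with a synchronicity of 0.71 at the transition state.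

Look around the ring as well. At the oxygen end you find a C2-O7 bond order of 1.36 at the transition state and a C6-C2 bond order of 1.55. At the alkyne end you find a C1-C4 bond order of 1.35 and a C4-C8 bond order of 2.41. What does the imaginary mode do? Of the stretching of the two forming and breaking bonds in the imaginary mode, C6-C8 makes up 52%, and of the stretching of the two forming and breaking bonds in the imaginary mode, O7-C1 makes up 48%.

On the position of the saddle point, the blind forecast that the transition state would be central does not hold: this is an early transition state.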